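The bonds to make and break, then, in `CC1(C)CC(=O)[N-:8][N+:9]1=[CH2:1].C1C[C:2](=[O:5])C1>>CC1(C)CC(=O)[N:8]2[N:9]1[CH2:1][O:5][C:2]21CCC1`: C1-O5 forms, N8-C2 forms, C1-N9 drops to a single bond and O5-C2 drops to a single bond. Let us read the atoms off the board. C1 is the methylene end on N9, and N8, the nitrogen with the negative formal charge, is bonded to N9 and to the carbonyl carbon of its own ring. C2 is the carbonyl carbon of the four-membered ketone and O5 is its oxygen. So C1 goes to O5 and N8 goes to C2. The new ring runs through N8, N9, C1, O5 and C2, and C2 ends up shared with the four-membered ring.

The step drawn here, read from left to right, is a 1,3-dipolar cycloaddition of an azomethine imine to a carbonyl group.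

Now we ask what "the barrier" of this one saddle point is. From which starting point do we count it? What do other levels make of the same structures? And what does a continuum around the molecules do to it?

We need a convention before we write anything down: here the level is ωB97M-V/def2-TZVP//B3LYP-D3(BJ)/def2-SVP in the gas phase, energies are told in electronic energy and a barrier is measured from the separated molecules, save where something else is named. For our saddle point the calculation has a 5.1 kcal/mol barrier in electronic energy above the separated molecules at ωB97M-V/def2-TZVP//B3LYP-D3(BJ)/def2-SVP in the gas phase.

The two partners also form a complex, and that complex is a starting point of its own. The same saddle point then carries a 16.7 kcal/mol barrier in electronic energy above the complex of the two partners at ωB97M-V/def2-TZVP//B3LYP-D3(BJ)/def2-SVP in the gas phase. We take the two zeros once more at the level that built the geometries. Counted from the complex of the two partners the barrier in electronic energy at B3LYP-D3(BJ)/def2-SVP in the gas phase is 14.2 kcal/mol higher than counted from the separated molecules. Keep basis-set superposition in mind: with a double-zeta basis, partners that sit close use each other's basis functions, so the complex and the saddle point both come out a few kcal/mol too low relative to the separated molecules.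

Now we hold the structures fixed and change the method. Keeping the structures of the saddle point and of the minima on both sides as B3LYP-D3(BJ)/def2-SVP gave them, the barrier in electronic energy above the separated molecules in the gas phase is 2.8 kcal/mol at B3LYP-D3(BJ)/def2-SVP, 12.1 kcal/mol at B3LYP/6-31G(d), 7.0 kcal/mol at ωB97X-D/6-311+G(d,p) and 5.1 kcal/mol at ωB97M-V/def2-TZVP. Each alternative can be set against the level that built the geometries. Set against B3LYP-D3(BJ)/def2-SVP, B3LYP/6-31G(d)//B3LYP-D3(BJ)/def2-SVP raises the barrier, counted from the separated molecules, by 9.3 kcal/mol; both barriers are in electronic energy in the gas phase. A second shift stands beside it: set against B3LYP-D3(BJ)/def2-SVP, ωB97X-D/6-311+G(d,p)//B3LYP-D3(BJ)/def2-SVP raises the barrier, counted from the separated molecules, by 4.2 kcal/mol; both barriers are in electronic energy in the gas phase.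

Last, we wrap the molecules in a continuum, and the board has two models for each of two solvents. Going from the gas phase to a conductor-like polarizable continuum model of acetonitrile at B3LYP-D3(BJ)/def2-SVP, in electronic energy, raises the barrier, counted from the separated molecules, by 7.5 kcal/mol. The second model of that solvent comes next: going from the gas phase to the SMD (solvation model based on density) continuum model of acetonitrile at B3LYP-D3(BJ)/def2-SVP, in electronic energy, raises the barrier, counted from the separated molecules, by 7.2 kcal/mol. Then we change the solvent. Going from the gas phase to a conductor-like polarizable continuum model of toluene at B3LYP-D3(BJ)/def2-SVP, in electronic energy, raises the barrier, counted from the separated molecules, by 3.9 kcal/mol. Its second model completes the set: going from the gas phase to the SMD (solvation model based on density) continuum model of toluene at B3LYP-D3(BJ)/def2-SVP, in electronic energy, raises the barrier, counted from the separated molecules, by 4.2 kcal/mol.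

Where does the step lead? The path ends at the spiro product `CC1(C)CC(=O)N2N1COC21CCC1`. The step has a reaction energy of -13.7 kcal/mol in electronic energy between the minima at the two ends of the path at ωB97M-V/def2-TZVP//B3LYP-D3(BJ)/def2-SVP in the gas phase. The calculation also has a reaction energy of -8.5 kcal/mol in electronic energy between the minima at the two ends of the path at B3LYP-D3(BJ)/def2-SVP in the gas phase.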